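`C=C[C:3]#[N+:6][O-:2].C[C:9](C)=[N:8]CC#N>>C=C[C:3]1=[N:6][O:2][C:9](C)(C)[N:8]1CC#N`

`Br[C:3]#[N+:6][O-:2].C[C:9](C)=[N:8]CC#N>>C[C:9]1(C)[O:2][N:6]=[C:3](Br)[N:8]1CC#N`

One class holds both reactions shown: taken from left to right as drawn, either one is a 1,3-dipolar cycloaddition of a nitrile oxide to an imine.

The imine is the same in both reactions: on the left-hand side of the vinyl member and of the bromo member, N8 is double-bonded to C9, C9 bears two methyl groups and N8 a cyanomethyl group. Its partner on that side is a nitrile oxide, in which C3 is triple-bonded to N6, and N6, with a formal positive charge, is bonded to O2, with a formal negative charge. The right-hand side of each member holds a single molecule, with a ring of five atoms running C3, N6, O2, C9, N8 and closing back to C3. This ring has two bonds that the left-hand side lacks: the new bond C3-N8 and the new bond O2-C9. The formal charges are gone. C3-N6 drops to a double bond, and N8-C9 drops to a single bond. The one group that is changed is the group on C3: a vinyl group in the vinyl member, a bromine atom in the bromo member. On each side this group sits directly on C3, an atom whose bonds change; on the right-hand side C3 is the ring carbon between N6 and N8.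

Reactants and products keep the structures optimised at B3LYP-D3(BJ)/def2-SVP, at whichever level their energy is computed; lower means more negative or less positive, and a lower member is named only where the two differ by more than 1.0 kcal/mol; the reaction energies compared are electronic ones, for the gas phase; one definition serves both members: right-hand side less left-hand side, taken between the separate, relaxed molecules of the two sides.

The vinyl member has a reaction energy of -31.4 kcal/mol at B3LYP/def2-SVP, the bromo member one of -38.9 kcal/mol: the bromo member is lower in reaction energy by 7.5 kcal/mol.

The vinyl member's reaction energy at B3LYP-D3(BJ)/def2-SVP amounts to -39.4 kcal/mol, the bromo member's to -47.0 kcal/mol; the difference comes to 7.6 kcal/mol, and the lower value belongs to the bromo member.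

The bromo member's reaction energy less the vinyl member's equals the energy of an exchange on paper, in which the bromo member's reaction runs forwards and the vinyl member's backwards.

On going from B3LYP/def2-SVP to B3LYP-D3(BJ)/def2-SVP the reaction energy of the vinyl member shifts by -8.0 kcal/mol, the one of the bromo member by -8.1 kcal/mol; the difference between the two changes by 0.1 kcal/mol, from -7.5 kcal/mol to -7.6 kcal/mol.

From 67 reactions of this class 81 pairs were formed and counted: 1.4 kcal/mol is the median size of a difference's change, 7.3 kcal/mol that of a reaction energy's shift; in eight pairs out of ten the change is 2.0 kcal/mol or less; for the 59 pairs that can be ranked at B3LYP/def2-SVP, the ranking at B3LYP-D3(BJ)/def2-SVP is the same in 54, reversed in none and too close to call in 5; this pair was itself counted for the class.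

If a further pair from the class is to be judged, the difference at B3LYP-D3(BJ)/def2-SVP can be put equal to the one at B3LYP/def2-SVP, a rule that is off by 2.0 kcal/mol or less eight times out of ten; the ranking is kept in 54 of 59 ranked pairs; single reaction energies are shifted at least twice as much, 7.3 kcal/mol against 1.4 kcal/mol in the median; whether either level is right in itself, these counts do not say.

Held against that rule, this pair's difference changes by 0.1 kcal/mol, within the rule's 2.0 kcal/mol; the ranking is the same both times: the bromo member lies lower at B3LYP/def2-SVP and at B3LYP-D3(BJ)/def2-SVP.

How often such an estimate holds was counted on some computed cases of the class; for further cases it may hold less often.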